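`COc1ccc([C:9]#[N+:5][O-:4])cc1.C1[CH:1]=[CH:7]1`

Take a look at the drawing with me, and start at the reacting atoms. In the nitrile oxide, the carbon C9 carries one group, and beyond C9 run N5 and then O4, which ends the chain. Facing it stands cyclopropene, `[CH:7]1=[CH:1]C1`, whose C1 and C7 each carry one hydrogen and are joined through a methylene carbon.

What happens to these atoms? Here is the 4-methoxyphenyl case, with its labels: `COc1ccc([C:9]#[N+:5][O-:4])cc1.C1[CH:1]=[CH:7]1>>COc1ccc([C:9]2=[N:5][O:4][C@H:7]3C[C@@H:1]23)cc1`. C9-C1 forms and O4-C7 forms. C1-C7 drops to a single bond. C9-N5 is drawn as a triple bond in the reactant and as a double bond in the product. At the transition state the reacting atoms form a ring of five atoms: C9, N5, O4, C7 and C1. All twelve members share this picture as drawn.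

So what differs from member to member? The group on C9, and nothing else. Three members have a phenyl ring with its substituent at the para position: the 4-methoxyphenyl, 4-fluorophenyl and 4-nitrophenyl members. Three have it at the ortho position, on the ring carbon right next to the one that holds C9: the 2-chlorophenyl, 2-fluorophenyl and 2-methoxyphenyl members. Four have it at the meta position: the 3-cyanophenyl, 3-nitrophenyl, 3-methoxyphenyl and 3-fluorophenyl members. The last two, the isopropyl and cyclopropyl members, have no phenyl ring at all, and a saturated carbon is bonded to C9.

Now, before you see a single number, what would you guess from these drawings? The forecaster reasoned that the filled orbital of the alkene would meet the empty orbital of the dipole. It reasoned that electron withdrawal from the aryl ring should lower that empty orbital and the barrier with it, and that electron donation should raise the barrier. The nitro group was thought to be the strongest acceptor, working best from the para position. The 4-nitrophenyl member was expected to sit lowest, with the 3-nitrophenyl member and then the 3-cyanophenyl member behind it. The forecaster judged that the fluorines would act mainly by induction. The 3-fluorophenyl and 2-fluorophenyl members were expected to come next, then the 2-chlorophenyl member, then the 4-fluorophenyl member. The forecaster argued that a meta methoxy group would withdraw mildly by induction. It reasoned that ortho and para methoxy groups would donate into the ring, and that the para case would be the purest donation. The methoxy members should therefore come in the order meta, ortho, para. The two alkyl members would come last, lacking any aryl conjugation to accept charge. The forecaster thought that the cyclopropyl member would lie below the isopropyl member through its bent bonds, and that the isopropyl member would be highest of all.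

Time for the energies. What follows is electronic energy at ωB97M-V/def2-TZVP on geometries from B3LYP-D3(BJ)/def2-SVP in the gas phase wherever nothing else is named, with each barrier counted from the separated molecules.

How do the twelve line up? The blind forecast that the barriers would rise in the order the 4-nitrophenyl member, the 3-nitrophenyl member, the 3-cyanophenyl member, the 3-fluorophenyl member, the 2-fluorophenyl member, the 2-chlorophenyl member, the 4-fluorophenyl member, the 3-methoxyphenyl member, the 2-methoxyphenyl member, the 4-methoxyphenyl member, the cyclopropyl member and the isopropyl member stays open: the calculation does not settle it: in rising order of the barrier in electronic energy above the separated molecules at ωB97M-V/def2-TZVP//B3LYP-D3(BJ)/def2-SVP in the gas phase: the 3-nitrophenyl member, 8.9 kcal/mol, and the 4-nitrophenyl member, 9.0 kcal/mol, and the 3-cyanophenyl member, 9.1 kcal/mol, and the isopropyl member, 9.1 kcal/mol, and the 3-fluorophenyl member, 9.3 kcal/mol, and the 2-fluorophenyl member, 9.4 kcal/mol, and the 3-methoxyphenyl member, 9.4 kcal/mol, and the 4-fluorophenyl member, 9.4 kcal/mol, and the cyclopropyl member, 9.4 kcal/mol, and the 4-methoxyphenyl member, 9.6 kcal/mol, and the 2-chlorophenyl member, 9.7 kcal/mol, and the 2-methoxyphenyl member, 9.7 kcal/mol, about the same.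

How wide is the whole spread? The calculation puts it at a range of 0.8 kcal/mol between the lowest and the highest value of the barrier in electronic energy above the separated molecules at ωB97M-V/def2-TZVP//B3LYP-D3(BJ)/def2-SVP in the gas phase in the series. A second measure, taken on the geometry level, is a range of 0.9 kcal/mol between the lowest and the highest value of the barrier in electronic energy above the separated molecules at B3LYP-D3(BJ)/def2-SVP in the gas phase in the series. Look at single members there and you meet a barrier of 4.9 kcal/mol in electronic energy above the separated molecules at B3LYP-D3(BJ)/def2-SVP in the gas phase for the 3-nitrophenyl member. Another case is a barrier of 5.8 kcal/mol in electronic energy above the separated molecules at B3LYP-D3(BJ)/def2-SVP in the gas phase for the 2-chlorophenyl member.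

Next question: what about the reaction as a whole, from the two molecules to the fused product? Begin with the cyano case, where you find a reaction energy of -77.4 kcal/mol in electronic energy between the separate, relaxed molecules of the two sides at ωB97M-V/def2-TZVP//B3LYP-D3(BJ)/def2-SVP in the gas phase for the 3-cyanophenyl member. Set beside it a reaction energy of -74.7 kcal/mol in electronic energy between the separate, relaxed molecules of the two sides at ωB97M-V/def2-TZVP//B3LYP-D3(BJ)/def2-SVP in the gas phase for the isopropyl member. The nitro group at the meta position comes with a reaction energy of -77.8 kcal/mol in electronic energy between the separate, relaxed molecules of the two sides at ωB97M-V/def2-TZVP//B3LYP-D3(BJ)/def2-SVP in the gas phase for the 3-nitrophenyl member. At the para position you have a reaction energy of -77.1 kcal/mol in electronic energy between the separate, relaxed molecules of the two sides at ωB97M-V/def2-TZVP//B3LYP-D3(BJ)/def2-SVP in the gas phase for the 4-nitrophenyl member. Among the methoxy members, take a reaction energy of -73.7 kcal/mol in electronic energy between the separate, relaxed molecules of the two sides at ωB97M-V/def2-TZVP//B3LYP-D3(BJ)/def2-SVP in the gas phase for the 2-methoxyphenyl member. Its para relative has a reaction energy of -75.2 kcal/mol in electronic energy between the separate, relaxed molecules of the two sides at ωB97M-V/def2-TZVP//B3LYP-D3(BJ)/def2-SVP in the gas phase for the 4-methoxyphenyl member.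

Where do the two new bonds stand at the saddle point? In the optimised structures you can read 2.29 Å for C9-C1 and 2.45 Å for O4-C7 at the transition state of the 3-nitrophenyl member. Compare 2.25 Å for C9-C1 and 2.40 Å for O4-C7 at the transition state of the 2-methoxyphenyl member. For an alkyl case, take 2.26 Å for C9-C1 and 2.42 Å for O4-C7 at the transition state of the isopropyl member.

And how far have those bonds come? For this question, by bond order is meant the Wiberg bond order in the IAO basis, at B3LYP-D3(BJ)/def2-SVP. The two forming bonds have made 21% of their change in bond order on average at the transition state of the 2-chlorophenyl member. The two forming bonds have made 20% of their change in bond order on average at the transition state of the isopropyl member.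

How evenly do the two bonds change? You can put a synchronicity of 0.86 at the transition state of the 4-nitrophenyl member next to a synchronicity of 0.89 at the transition state of the cyclopropyl member.

One last question: where on the path does the saddle point lie? The transition state is early in all twelve members.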